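`CC[S+:1]([CH2:7][CH3:2])[CH-:5]c1ccc(Br)cc1`

A para-bromophenyl ring sits on C5, and two ethyl groups sit on the neighbouring sulfur S1, in `CC[S+:1]([CH2:7][CH3:2])[CH-:5]c1ccc(Br)cc1>>[CH2:2]=[CH2:7].CC[S:1][CH2:5]c1ccc(Br)cc1`. The step drawn here, read from left to right, is an alpha',beta elimination of a free sulfonium ylide over five centres, the ylide carbon taking the beta hydrogen, giving an alkene and a sulfide. The left side is a single molecule, `CC[S+:1]([CH-:5]c1ccc(Br)cc1)[CH2:7][CH3:2]`, with a formal positive charge on S1 and a formal negative charge on C5, which also bears one hydrogen. In the ethyl group that reacts, C7 is the methylene carbon bonded to S1, and C2 is the methyl carbon that holds H2. In the terms of the class name, C5 is the alpha' carbon, C2 is the beta carbon and H2 is the beta hydrogen. The right side holds two neutral molecules. `[CH2:2]=[CH2:7]` is ethylene, made of C2 and C7. `CC[S:1][CH2:5]c1ccc(Br)cc1` is para-bromobenzyl ethyl sulfide, in which C5 is a benzylic methylene carbon on S1. H2-C5 is the new bond on the product side. H2-C2 is lost from the methyl carbon. C7-S1 is lost as well, and this takes the two carbons of the reacting ethyl group off the sulfur. C2-C7 rises to a double bond. Neither S1 nor C5 carries a formal charge on the product side. Energies, geometries and harmonic frequencies alike come from B3LYP-D3(BJ)/def2-SVP, gas phase; throughout this class one molecule becomes two; for both reaction energies the reactant side's energy is taken off the product side's: a difference between the separate, relaxed molecules of the two sides; for the free energies every species is an ideal gas at 1 atm and 298.15 K; the entropy term is minus the temperature times the change of entropy, product side less reactant side, a plus sign for entropy lost. This step's reaction energy: -19.4 kcal/mol in electronic energy, -31.2 kcal/mol in free energy; the correction is -11.8 kcal/mol. -10.6 kcal/mol is the entropy term by itself: splitting one molecule into two trades vibration for translation and rotation; zero-point energy and thermal enthalpy account for the other -1.2 kcal/mol of the correction. Class aside, over 8,900 computed steps in which one molecule becomes two, none larger than 27 non-hydrogen atoms, the correction has a median of -15.2 kcal/mol, and four in five lie between -17.1 kcal/mol and -13.4 kcal/mol; for a similar step of a class not counted here the rule by the count of molecules says: take 15.2 kcal/mol off its electronic reaction energy; margin 1.9 kcal/mol. That margin comes from the steps counted, most of which lose a small molecule, and does not hold for every class: many steps that split a molecule take off about 18 kcal/mol. Narrowed to this class (62 counted steps) the median correction is -13.0 kcal/mol and four in five fall between -13.9 kcal/mol and -12.0 kcal/mol; this step lies over that range. Knowing the class sharpens the estimate: take 13.0 kcal/mol off the electronic reaction energy of a further step to reach the one in free energy, margin 1.0 kcal/mol (that range's widest reach from the median: at least four in five of the counted corrections are inside that margin); what the margin covers is the correction's spread, not the error of a reaction energy. For this step the count of molecules alone leads to -34.6 kcal/mol, the calculation to -31.2 kcal/mol: a gap of 3.4 kcal/mol, outside the count's margin of 1.9 kcal/mol. By the class's rule the estimate is -19.4 kcal/mol less 13.0 kcal/mol, or -32.4 kcal/mol: a gap of 1.2 kcal/mol to the computed -31.2 kcal/mol, outside that rule's margin of 1.0 kcal/mol; on this step the class's rule is the closer of the two.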